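`C[S@@:4](=[O:9])[C:7](C)(CCC(F)(F)F)[CH3:5]`

On sulfur S4 of the reactant sit a methyl group and oxygen O9. Next to S4 stands C7, which carries no hydrogen: its substituents are the methyl carbon C5, a second methyl group and a two-carbon chain ending in a trifluoromethyl group. The step as drawn is `C[S@@:4](=[O:9])[C:7](C)(CCC(F)(F)F)[CH3:5]>>C[S:4][OH:9].C[C:7](CCC(F)(F)F)=[CH2:5]`. The step drawn here, read from left to right, is a sulfoxide syn elimination.

The reactant `C[S@@:4](=[O:9])[C:7](C)([CH3:5])CCC(F)(F)F` has S4 drawn as a stereocentre, and H5 is one of the three hydrogens on C5. Two molecules stand on the product side. One is methanesulfenic acid, `C[S:4][OH:9]`, in which S4 bears a methyl group and a hydroxyl group made up of O9 and the former H5. The other is the alkene `[CH2:5]=[C:7](C)CCC(F)(F)F`, with C5 as its methylene end. The new bond on the product side is H5-O9, and the bonds that are gone are H5-C5 and C7-S4. H5 passes from C5 to O9, an oxygen that is bonded to S4 on both sides. C5-C7 rises to a double bond. The sulfur-oxygen bond is drawn double in the reactant and single in methanesulfenic acid, where the sulfur carries no stereo mark.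

Reaction energies are differences between the separate, relaxed molecules of the two sides; the comparison is of electronic energies in the gas phase; the geometries come from B3LYP-D3(BJ)/def2-SVP and stay the same at both levels. At B3LYP/def2-SVP this step's reaction energy is 3.8 kcal/mol; at B3LYP-D3(BJ)/def2-SVP it is 13.6 kcal/mol; the shift is +9.8 kcal/mol. In this class, with 121 steps counted, the median shift is +8.4 kcal/mol and eight of ten fall between +6.2 kcal/mol and +11.4 kcal/mol; this step, one of those counted, lies inside that span. For a further step of this class, the class's rule gives that step's reaction energy at B3LYP-D3(BJ)/def2-SVP as the one at B3LYP/def2-SVP plus 8.4 kcal/mol; 3.0 kcal/mol is the margin (how far that span reaches from its median); the margin tells how well the one level can stand in for the other in this class, not how accurate either is. For this step the rule yields 3.8 kcal/mol plus 8.4 kcal/mol, that is 12.2 kcal/mol; the calculation at B3LYP-D3(BJ)/def2-SVP has 13.6 kcal/mol, a gap of 1.4 kcal/mol, inside the margin; without the median shift the two values lie 9.8 kcal/mol apart.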